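At the reactant end of the path every bond still stands as drawn, and a bench chemist can start by reading the drawing. The whole step is `FC(F)(F)[C:9]1=[C:6](C(F)(F)F)[C@@:4]2(c3ccc(Br)cc3)O[C@@H:7]1[CH:2]=[CH:5]2>>FC(F)(F)[C:9]#[C:6]C(F)(F)F.Brc1ccc(-[c:4]2o[cH:7][cH:2][cH:5]2)cc1`.

As drawn, from left to right, this step is a retro-Diels-Alder loss of an alkyne from a 7-oxanorbornadiene to a furan.

Go through the bicyclic reactant atom by atom. C4 and C7 are the two bridgeheads. C4 carries the bromophenyl ring and C7 carries a hydrogen. A single oxygen bridges them. One two-carbon bridge runs through C5 and C2, which share a double bond and each carry a hydrogen. The other runs through C6 and C9, which share a double bond as well and each carry a trifluoromethyl group. C6 is attached to C4, and C9 is attached to C7.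

Set that beside the right-hand side of the reaction. Two bonds break, C4-C6 and C7-C9. The bridge through C6 and C9 leaves as the alkyne, with both trifluoromethyl groups still on it, and C9-C6 is a triple bond there. Everything else stays behind as the furan: the oxygen still links C4 and C7, and the bromophenyl ring stays on C4. Drawn in that ring, C5-C2 drops to a single bond, C4-C5 rises to a double bond and C2-C7 rises to a double bond.

Now fix the terms for the path. Energies are given in electronic energy at B3LYP-D3(BJ)/def2-SVP in the gas phase, unless something else is named, and a barrier is counted from the minimum at the reactant end of the path. The bond orders are of Wiberg's kind, in the IAO basis and the charges are IAO charges.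

The bonds to watch are C4-C6 and C7-C9. 4% into the stretch of the path in which the bonds change, the electronic energy at B3LYP-D3(BJ)/def2-SVP in the gas phase stands at 9.3 kcal/mol above the minimum at the reactant end of the path; C4-C6 is 1.72 Å long (bond order 0.83), C7-C9 is 1.58 Å long (0.91). Along the path the bonds change in one stage.

How high is the pass between the reactant and the two products? The calculation gives a 28.3 kcal/mol barrier in electronic energy above the minimum at the reactant end of the path at B3LYP-D3(BJ)/def2-SVP in the gas phase. Right beside it stands a 35.4 kcal/mol barrier in electronic energy above the minimum at the reactant end of the path at ωB97M-V/def2-TZVP//B3LYP-D3(BJ)/def2-SVP in the gas phase.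

Where on the path does the transition state lie? The transition state lies at 49% of the stretch of the path in which the bonds change. Judged by how far the bond changes have come, the transition state is late.

Now return to C4-C6 and C7-C9. 50% into the stretch of the path in which the bonds change, the electronic energy at B3LYP-D3(BJ)/def2-SVP in the gas phase stands at 28.3 kcal/mol above the minimum at the reactant end of the path; C4-C6 is 2.37 Å long (bond order 0.26), C7-C9 is 2.03 Å long (0.42).

The point at 50% of that stretch is not the path's end: its energy stands 16.9 kcal/mol above the minimum at the product end of the path. The step comes with an 11.4 kcal/mol reaction energy in electronic energy between the minima at the two ends of the path at B3LYP-D3(BJ)/def2-SVP in the gas phase.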